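`O[CH:9]([CH:7]=[O:2])[CH:8]=[O:3]`

Two bonds have to be made here, C9-O2 and C7-O3, and one has to be given up: C9-C8 breaks. That is the whole bookkeeping when `O[CH:9]([CH:7]=[O:2])[CH:8]=[O:3]` turns into `O[C@@H:9]1[O:2][C@H:7]1[O+:3]=[CH-:8]`. The starting material is a small chain: C9 carries a hydroxyl group and two aldehyde groups, one built from C7 and O2, the other from C8 and O3. In the product, O2 bridges C9 and C7, so these three atoms make up a three-membered ring. C7-O2 drops to a single bond along the way. The second aldehyde group leaves C9 and is reattached through its oxygen: O3 now holds on to C7 and is drawn with a positive formal charge, while C8 sits at the end of the molecule with a negative one. At the saddle point the reacting atoms form a ring of five atoms.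

The saddle point and the minima on both sides of it were optimised at B3LYP-D3(BJ)/def2-SVP. The other levels were then applied to those same structures as single points. For somebody who only wants to know what this rearrangement costs, two things are open. How high is the barrier? And how much does the answer depend on the level that is asked?

A word on conventions comes before any energy: unless something else is named, an energy here is an electronic energy at B3LYP-D3(BJ)/def2-SVP in the gas phase, and a barrier is counted from the minimum at the reactant end of the path.

The shifts come ahead of the barriers themselves, starting with the dispersion term, which is the only thing that separates the geometry's own level from its plain counterpart. At B3LYP-D3(BJ)/def2-SVP, in electronic energy, the D3(BJ) dispersion term moves the barrier, counted from the minimum at the reactant end of the path, by 0.3 kcal/mol, which counts as about the same. Next is the step to another level with another basis set. In electronic energy in the gas phase, the change from B3LYP-D3(BJ)/def2-SVP to M06-2X/def2-TZVP//B3LYP-D3(BJ)/def2-SVP raises the barrier, counted from the minimum at the reactant end of the path, by 1.9 kcal/mol. The remaining level is treated in the same manner. In electronic energy in the gas phase, the change from B3LYP-D3(BJ)/def2-SVP to ωB97M-V/def2-TZVP//B3LYP-D3(BJ)/def2-SVP moves the barrier, counted from the minimum at the reactant end of the path, by 0.4 kcal/mol, which counts as about the same.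

Now the heights. What does the rearrangement cost at each of the four levels, taken in that order? The calculation finds that, keeping the structures of the saddle point and of the minima on both sides as B3LYP-D3(BJ)/def2-SVP gave them, the barrier in electronic energy above the minimum at the reactant end of the path in the gas phase is 92.0 kcal/mol at B3LYP-D3(BJ)/def2-SVP, 91.7 kcal/mol at B3LYP/def2-SVP, 93.9 kcal/mol at M06-2X/def2-TZVP and 91.7 kcal/mol at ωB97M-V/def2-TZVP.

What remains is the energy of the ring product relative to the dialdehyde. At the geometry's own level the step comes out with a reaction energy of 76.8 kcal/mol in electronic energy between the minima at the two ends of the path at B3LYP-D3(BJ)/def2-SVP in the gas phase. With the dispersion term left out, the result is a reaction energy of 75.9 kcal/mol in electronic energy between the minima at the two ends of the path at B3LYP/def2-SVP//B3LYP-D3(BJ)/def2-SVP in the gas phase. The third level in the series yields a reaction energy of 69.9 kcal/mol in electronic energy between the minima at the two ends of the path at M06-2X/def2-TZVP//B3LYP-D3(BJ)/def2-SVP in the gas phase. The fourth assigns the step a reaction energy of 72.4 kcal/mol in electronic energy between the minima at the two ends of the path at ωB97M-V/def2-TZVP//B3LYP-D3(BJ)/def2-SVP in the gas phase.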